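How high is the hill between this open chain and its ring? The step as drawn: `C[Si](C)(C)C[C:6]#[N+:9][CH-:7]/[CH:1]=[N:8]/C>>C[Si](C)(C)C[c:6]1[n:8](C)[cH:1][cH:7][n:9]1`. As drawn, from left to right, this step is a ring closure of a C-imidoyl nitrile ylide to an imidazole.

Reading the left side atom by atom: C6 carries the trimethylsilylmethyl group and is triple-bonded to N9, which bears the formal plus charge. N9 is joined to C7, which bears the formal minus charge. C7 is joined to C1, and C1 is double-bonded to N8, which carries the methyl group. On the right, C6, N8, C1, C7 and N9 make up a five-membered ring. Only one bond forms, C6-N8, and none breaks. C6-N9 drops to a double bond, C1-N8 drops to a single bond, and C7-C1 rises to a double bond.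

Open points for the saddle point: how close are C6 and N8 there, how far has the new bond come, and what are the neighbouring bonds doing? Do the two ring-closing atoms change their charges on the way up?

The optimised saddle point has a C6-N8 distance of 2.40 Å at the transition state, and the path ends with a C6-N8 distance of 1.38 Å at the product end of the path. For the bonding numbers, bond orders are Wiberg bond orders in the IAO basis and charges are IAO charges, at B3LYP-D3(BJ)/def2-SVP. C6-N8 has covered 17% of the way to its product bond order at the transition state. The saddle-point structure also has C7-C1 with a bond order of 1.29, C6-N9 with a bond order of 2.06 and C1-N8 with a bond order of 1.63.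

Now the charges on the closing pair. The calculation has C6 with a charge of 0.06 e at the reactant end of the path and then C6 with a charge of 0.14 e at the transition state. The nitrogen partner goes with N8 with a charge of -0.34 e at the reactant end of the path and N8 with a charge of -0.34 e at the transition state.

Placing this point on the path: the saddle point is early, and the path has a single stage.

Now the cost. The setting, unless another is named: electronic energy, ωB97X-D/def2-SVP//B3LYP-D3(BJ)/def2-SVP, the gas phase, with a barrier measured from the reactant at its lowest located minimum. The calculation gives a barrier of 4.5 kcal/mol above the reactant at its lowest located minimum, in electronic energy at ωB97X-D/def2-SVP//B3LYP-D3(BJ)/def2-SVP in the gas phase.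

How much hangs on the functional and the basis set? Keeping the structures of the saddle point and of the minima on both sides as B3LYP-D3(BJ)/def2-SVP gave them, the barrier in electronic energy above the reactant at its lowest located minimum in the gas phase is 5.1 kcal/mol at B3LYP-D3(BJ)/def2-SVP, 6.8 kcal/mol at B3LYP/6-31G(d), 4.8 kcal/mol at B3LYP-D3(BJ)/def2-TZVP, 4.7 kcal/mol at PBE0-D3(BJ)/def2-SVP and 4.5 kcal/mol at ωB97X-D/def2-SVP.

And with a continuum around the molecule? Going from the gas phase to the SMD (solvation model based on density) continuum model of acetonitrile at B3LYP-D3(BJ)/def2-SVP, in electronic energy, moves the barrier, counted from the reactant at its lowest located minimum, by 0.0 kcal/mol: the two values count as about the same.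

Last open point, where the step ends. The ring sits at the close of the path with a -63.0 kcal/mol reaction energy between the reactant and the product, each at its lowest located minimum, in electronic energy at ωB97X-D/def2-SVP//B3LYP-D3(BJ)/def2-SVP in the gas phase.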